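`CCOC(=O)[C:1]1=[CH:3][CH2:8][S:6](=O)(=O)[CH2:9][CH:10]=[C:7]1C`

The reacting sulfur, S6, carries two oxygens and sits between two methylene carbons, C8 and C9, in the drawing `CCOC(=O)[C:1]1=[CH:3][CH2:8][S:6](=O)(=O)[CH2:9][CH:10]=[C:7]1C>>CCOC(=O)/[C:1]([CH:3]=[CH2:8])=[C:7](\C)[CH:10]=[CH2:9].O=[S:6]=O`. The step drawn here, read from left to right, is a cheletropic loss of sulfur dioxide from a 2,7-dihydrothiepine 1,1-dioxide to a hexa-1,3,5-triene whose middle double bond is cis along the chain. In the triene that forms, the chain runs cis through the middle double bond, so the two other groups on that bond, one of them a methyl group, stand cis to each other; whether the bond is labelled E or Z depends only on the priority ranks of its groups.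

The starting material is a seven-membered ring, made of six carbons and S6. From S6 the ring runs through C8, C3, C1, C7, C10 and C9 and back to S6. C3 and C10 each carry one hydrogen, and each stands next to a methylene carbon. C1 bears the ethyl ester group, joined through its carbonyl carbon, and C7 bears a methyl group. Neither C1 nor C7 has a hydrogen on it. C3-C1 and C7-C10 are the ring's double bonds as drawn, and C1-C7 is the single bond that links them. C8-S6 breaks and C9-S6 breaks; these are the two bonds that hold S6 in the ring. S6 leaves with both its oxygens as `O=S=O`. C8 and C9 become the two methylene ends of the open chain `[CH2:9]=[CH:10]/[C:7](C)=[C:1](\[CH:3]=[CH2:8])C(=O)OCC`. C8-C3, C1-C7 and C10-C9 each rises to a double bond in that chain. C3-C1 and C7-C10 each drops to a single bond.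

Every structure stays as optimised in the gas phase; a solvent model changes the energy alone; the level is B3LYP-D3(BJ)/def2-SVP throughout, and the kind of energy is electronic; every barrier is taken from the reactant at its lowest located minimum. This step's barrier stands at 22.6 kcal/mol in the gas phase and at 23.4 kcal/mol in a conductor-like polarizable continuum model of toluene; that makes a shift of +0.8 kcal/mol. In the class as counted, 137 steps, a median shift of +0.6 kcal/mol is found, and a span of +0.1 kcal/mol to +0.8 kcal/mol for eight of ten; this step, itself counted, lies at the upper edge of that span. For a further step that belongs to this class, add 0.6 kcal/mol to the value in the gas phase, and the result estimates that step's barrier in the conductor-like model of toluene, plus or minus 0.5 kcal/mol, the span's greatest distance from the median; that margin is on the change of medium alone; the margin of this class is larger than half of its median shift (0.5 kcal/mol against 0.6 kcal/mol): in eight of ten counted steps the barrier shifts the same way, by +0.1 kcal/mol at one end and +0.8 kcal/mol at the other. Taking this step as the case, 22.6 kcal/mol plus 0.6 kcal/mol is 23.2 kcal/mol, while the conductor-like model of toluene gives 23.4 kcal/mol, so that 0.2 kcal/mol lies between the two, inside the margin; without the 0.6 kcal/mol of the rule the gap is 0.8 kcal/mol. With the geometries unchanged, a better level, ωB97M-V/def2-TZVP, gives this step a gas-phase barrier of 39.8 kcal/mol.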